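Start with what hangs on the reacting atoms. In `O=c1[cH:9][cH:5][cH:3][cH:6]o1`, C6 is bonded to the ring oxygen, and C9 sits next to the ring carbonyl carbon. C3 and C5 carry only hydrogen. In `[CH2:1]=[CH:8]N(C)C(C)=O`, C8 carries the nitrogen with its methyl and acetyl groups, and C1 is a bare methylene end. The step as drawn is `O=c1o[cH:6][cH:3][cH:5][cH:9]1.CC(=O)N(C)[CH:8]=[CH2:1]>>CC(=O)N(C)[C@@H:8]1[C@H:9]2C(=O)O[C@H:6]([CH:3]=[CH:5]2)[CH2:1]1`. As drawn, from left to right, this step is a Diels-Alder reaction of a 2-pyrone with an alkene. Two bonds form, C9-C8 and C6-C1. C8-C1 drops to a single bond, as do C9-C5 and C3-C6, and C5-C3 rises to a double bond. The carbonyl carbon and the ring oxygen stay joined and form a bridge from C9 to C6.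

The forecaster reasoned that the ring carbonyl drains density from the pyrone, and that the amide nitrogen pushes density out to C1. From that polarity one would expect C6-C1 to change first. C9-C8 should lag and close as the saddle is passed. The forecaster assumed the acetyl group on nitrogen would temper the donation. A charged intermediate should then stay out of reach, and the path should run in one stage. The pyrone would have to give up part of its ring delocalization, which should raise the cost. The match of the two partners should lower it again. The forecaster guessed a barrier from that balance and expected a transition state of central character.

Now to the calculation. By bond order is meant the Wiberg bond order in the IAO basis. Unless something else is named, an energy here is an electronic energy at B3LYP-D3(BJ)/def2-SVP in the gas phase, and a barrier is counted from the complex of the two partners. For the atom pairs C6-C1 and C9-C8, at 24% of the stretch of the path in which the bonds change the electronic energy at B3LYP-D3(BJ)/def2-SVP in the gas phase is 22.7 kcal/mol above the complex of the two partners, with C9-C8 at 2.79 Å (bond order 0.11), C6-C1 at 2.11 Å (0.31).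

Where does the transition state lie? The transition state lies at 36% of the stretch of the path in which the bonds change. The blind forecast that the transition state would be central does not hold: judged by how far the bond changes have come, the transition state is early.

Do C6-C1 and C9-C8 change together or one after the other? C6-C1 is half changed at 32% of the stretch of the path in which the bonds change, while C9-C8 is half changed at 65% of that stretch. On the sequence of the two bonds, the blind forecast that C6-C1 would change before C9-C8 along the path holds: along the path C6-C1 changes before C9-C8. The forecast that the path would run in one stage holds: the path runs in one stage.

How high is the transition state? One figure is a barrier of 29.7 kcal/mol in electronic energy above the complex of the two partners at ωB97M-V/def2-TZVP//B3LYP-D3(BJ)/def2-SVP in the gas phase. The path itself has a barrier of 26.2 kcal/mol in electronic energy above the complex of the two partners at B3LYP-D3(BJ)/def2-SVP in the gas phase. The blind forecast of 21.0 kcal/mol for the barrier in electronic energy above the complex of the two partners at B3LYP-D3(BJ)/def2-SVP in the gas phase came out 5.2 kcal/mol too low.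

The pair C9-C8 and C6-C1 once again: at 75% of the stretch of the path in which the bonds change the electronic energy at B3LYP-D3(BJ)/def2-SVP in the gas phase is 14.9 kcal/mol above the complex of the two partners, with C9-C8 at 2.17 Å (bond order 0.57), C6-C1 at 1.58 Å (0.93). At 75% of that stretch the path is not yet at its end: the energy there lies 22.8 kcal/mol above the minimum at the product end of the path. The calculation gives a reaction energy in electronic energy between the minima at the two ends of the path at B3LYP-D3(BJ)/def2-SVP in the gas phase that comes to -7.9 kcal/mol. On the same geometries the more reliable ωB97M-V/def2-TZVP gives this step a reaction energy of -15.3 kcal/mol.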